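Where does this aryl group's move from oxygen to sulfur reach its transition state, and how high does that point stand?

Let us take the bonds that have to be made and broken: in `C[C:8](=[S:1])[O:6][c:5]1ccccc1-c1ccoc1>>C[C:8]([S:1][c:5]1ccccc1-c1ccoc1)=[O:6]`, C5-S1 has to be made and C5-O6 has to be broken. Read the left side of that drawing slowly, atom by atom. C5 is a carbon of the six-membered benzene ring, and it carries O6. The ring carbon next to C5 bears a five-membered ring that holds one oxygen atom of its own. O6 is joined to C8, and C8 bears a methyl group and a double bond to S1.

Now read the right side in the same way. C5 carries S1, S1 is joined to C8, and C8 bears the methyl group and a double bond to O6. So C8 keeps both of its neighbours, while O6-C8 rises to a double bond and C8-S1 drops to a single bond. Both rings stand on each side of the drawing, and C5 is the atom that changes its partner. The step drawn here, read from left to right, is a 1,3 shift of an aryl group from oxygen to sulfur in O-aryl thiono compounds.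

To follow the move, you need two conventions from the calculation. What follows is electronic energy at B3LYP-D3(BJ)/def2-SVP in the gas phase, with each barrier counted from the minimum at the reactant end of the path, wherever nothing else is named. The bond orders are of Wiberg's kind, in the IAO basis.

At each stop along the path, ask the same things: how far C5 stands from S1 and from O6, what the two bond orders are, and what the energy is. Look now at C5 and its two partners. Once 2% of the stretch of the path in which the bonds change lies behind, the electronic energy at B3LYP-D3(BJ)/def2-SVP in the gas phase has come to 16.5 kcal/mol above the minimum at the reactant end of the path; C5-S1 measures 2.60 Å (bond order 0.06), C5-O6 measures 1.47 Å (0.90).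

Where does the transition state lie? The transition state comes at 50% of the stretch of the path in which the bonds change. How high does it stand? The calculation finds a barrier that comes to 42.0 kcal/mol in electronic energy above the minimum at the reactant end of the path at B3LYP-D3(BJ)/def2-SVP in the gas phase. Beside that stands a barrier that comes to 44.1 kcal/mol in electronic energy above the minimum at the reactant end of the path at ωB97M-V/def2-TZVP//B3LYP-D3(BJ)/def2-SVP in the gas phase.

How far have the bonds at C5 changed in bond order at that point? At the transition state the two forming and breaking bonds stand, on average, at 54% of their change in bond order; under 40% counts as early and over 60% as late, so it is central; the per cent of the stretch measures something else, the place on the way. Along the path the bonds change in one stage.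

Take the same look at C5, S1 and O6 at one more stop. Once 98% of the stretch of the path in which the bonds change lies behind, the electronic energy at B3LYP-D3(BJ)/def2-SVP in the gas phase has come to 16.2 kcal/mol above the minimum at the reactant end of the path; C5-S1 measures 1.98 Å (bond order 0.94), C5-O6 measures 2.28 Å (0.04). The point at 98% of that stretch is not the path's end: its energy stands 25.2 kcal/mol above the minimum at the product end of the path. The step comes out with a reaction energy that comes to -9.0 kcal/mol in electronic energy between the minima at the two ends of the path at B3LYP-D3(BJ)/def2-SVP in the gas phase.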